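Notes on one fork: `Clc1ccco1` meets `C=C(Cl)C=O`, and the two can join in four ways. The same starting structures feed all four paths. What differs is which end of one molecule meets which end of the other, and the name, endo or exo, that each pairing carries.

With labels, the two molecules are `Cl[c:2]1o[cH:6][cH:9][cH:7]1` and `O=C[C:3](Cl)=[CH2:4]`. In the five-membered ring, C2 carries the chlorine, C6 carries a hydrogen, and the ring oxygen is bonded to both. In the other molecule, C3 carries the chlorine and the aldehyde group, and C4 is the methylene end. In the ortho pairing, C2-C3 and C6-C4 form. In the meta pairing, C2-C4 and C6-C3 form. Either way two bonds form, and the reacting atoms make a ring of six atoms at the transition state. On every path C3-C4 drops to a single bond, C2-C7 and C9-C6 drop to single bonds, and C7-C9 rises to a double bond. Written out for one path, the step is `Cl[c:2]1o[cH:6][cH:9][cH:7]1.O=C[C:3](Cl)=[CH2:4]>>O=C[C@:3]1(Cl)[C@H:6]2O[C@:2](Cl)([CH:7]=[CH:9]2)[CH2:4]1`.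

The four products, in the order I'll take them: endo meta `O=C[C@@]1(Cl)C[C@@]2(Cl)C=C[C@@H]1O2`, endo ortho `O=C[C@]1(Cl)C[C@@H]2C=C[C@@]1(Cl)O2`, exo ortho `O=C[C@@]1(Cl)C[C@@H]2C=C[C@@]1(Cl)O2`, exo meta `O=C[C@]1(Cl)C[C@@]2(Cl)C=C[C@@H]1O2`.

Open questions for later me. At each transition state, which new bond has come further? How high is each barrier? Which path has the lowest one?

Bonds now. For all of this, the bond orders are of Wiberg's kind, in the IAO basis, at B3LYP-D3(BJ)/def2-SVP. Start with the meta pairing: C2-C4 stands at 59% of its change in bond order at the transition state of the endo meta path, and C6-C3 stands at 23% of its change in bond order. Then the ortho pairing, with its own two new bonds: C2-C3 stands at 13% of its change in bond order at the transition state of the endo ortho path, and C6-C4 stands at 60% of its change in bond order. Next, the other form of the ortho pairing: C2-C3 stands at 17% of its change in bond order at the transition state of the exo ortho path, and C6-C4 stands at 62% of its change in bond order. And the other form of the meta pairing: C2-C4 stands at 59% of its change in bond order at the transition state of the exo meta path, and C6-C3 stands at 24% of its change in bond order.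

On to the heights. For every energy here, the level is ωB97M-V/def2-TZVP//B3LYP-D3(BJ)/def2-SVP in the gas phase and the energies are given in electronic energy, unless something else is named; a barrier is counted from the separated molecules. The four paths line up in rising order of the barrier in electronic energy above the separated molecules at ωB97M-V/def2-TZVP//B3LYP-D3(BJ)/def2-SVP in the gas phase: the endo ortho path, 16.2 kcal/mol; the endo meta path, 17.3 kcal/mol, and the exo meta path, 17.6 kcal/mol, and the exo ortho path, 17.7 kcal/mol, about the same.

Now the verdict on the two endo paths. The endo ortho path is favoured over the endo meta path, of the paths computed. In numbers, the barrier in electronic energy above the separated molecules at ωB97M-V/def2-TZVP//B3LYP-D3(BJ)/def2-SVP in the gas phase of the endo meta path lies 1.1 kcal/mol above that of the endo ortho path. The exo forms come next: the barrier in electronic energy above the separated molecules at ωB97M-V/def2-TZVP//B3LYP-D3(BJ)/def2-SVP in the gas phase of the exo ortho path lies 1.5 kcal/mol above that of the endo ortho path. Also, the barrier in electronic energy above the separated molecules at ωB97M-V/def2-TZVP//B3LYP-D3(BJ)/def2-SVP in the gas phase of the endo ortho path lies 1.4 kcal/mol below that of the exo meta path. Across all four, the calculation has a range of 1.5 kcal/mol between the lowest and the highest value of the barrier in electronic energy above the separated molecules at ωB97M-V/def2-TZVP//B3LYP-D3(BJ)/def2-SVP in the gas phase in the series.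

Where do the transition states differ? How evenly do the two new bonds move on each path? In rising order of the synchronicity at the transition state: the endo ortho path, 0.36; the exo ortho path, 0.43; the endo meta path, 0.57, and the exo meta path, 0.57, about the same.

And how far along does each transition state stand as a whole? The two forming bonds have made 41% of their change in bond order on average at the transition state of the endo meta path, and the transition state of the endo meta path is central. The two forming bonds have made 37% of their change in bond order on average at the transition state of the endo ortho path, and the transition state of the endo ortho path is early. The two forming bonds have made 40% of their change in bond order on average at the transition state of the exo ortho path, and the transition state of the exo ortho path is early. The two forming bonds have made 41% of their change in bond order on average at the transition state of the exo meta path, and the transition state of the exo meta path is central.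

What about the products relative to the starting molecules? In rising order of the reaction energy in electronic energy between the separate, relaxed molecules of the two sides at ωB97M-V/def2-TZVP//B3LYP-D3(BJ)/def2-SVP in the gas phase: the exo meta path, -16.6 kcal/mol, and the exo ortho path, -16.0 kcal/mol, and the endo meta path, -15.8 kcal/mol, about the same; the endo ortho path, -14.6 kcal/mol.

One last comparison for my own use. The calculation also has a barrier on the endo meta path of 12.2 kcal/mol in electronic energy above the separated molecules at B3LYP-D3(BJ)/def2-SVP in the gas phase and a barrier on the endo ortho path of 9.4 kcal/mol in electronic energy above the separated molecules at B3LYP-D3(BJ)/def2-SVP in the gas phase. Beside those stand a barrier on the exo ortho path of 10.9 kcal/mol in electronic energy above the separated molecules at B3LYP-D3(BJ)/def2-SVP in the gas phase and a barrier on the exo meta path of 12.3 kcal/mol in electronic energy above the separated molecules at B3LYP-D3(BJ)/def2-SVP in the gas phase.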